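`CCC[C:6](=[C:4]=[O:5])[C:3](C)=[O:10].[CH:7]#[CH:2]>>CCC[c:6]1[c:4](=[O:5])[cH:2][cH:7][o:10][c:3]1C`

`C[C:3](=[O:10])[C:6](c1ccncc1)=[C:4]=[O:5].[CH:7]#[CH:2]>>C[c:3]1[o:10][cH:7][cH:2][c:4](=[O:5])[c:6]1-c1ccncc1`

Each of the two reactions drawn here, read from left to right, is a [4+2] cycloaddition of an alpha-oxoketene with an alkyne to a 4H-pyran-4-one.

One thing separates the two drawings: the propyl member carries a straight three-carbon chain on C6, and the 4-pyridyl member carries a pyridine ring there, tied on through the ring carbon opposite its nitrogen. Everything else is shared. Each starting molecule is an alpha-oxoketene: C6 is double-bonded to C4, C4 is double-bonded to O5, and C6 also holds C3, an acetyl carbon with its methyl group and its carbonyl oxygen O10. The partner in both is acetylene, C7 triple-bonded to C2. Two bonds form: O10-C7 and C4-C2. None breaks outright, as drawn. O10-C3 drops to a single bond, C6-C4 drops to a single bond, C3-C6 rises to a double bond and C7-C2 drops to a double bond. The changed group stands on C6, which takes on no new partner; C6 is the direct neighbour of C4, one end of the new C4-C2 bond, and of C3, whose oxygen O10 makes the other new bond. The products are six-membered rings of O10, C7, C2, C4, C6 and C3, with O5 as the ring ketone oxygen on C4, the methyl group on C3, and the propyl or 4-pyridyl group still on C6.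

Each structure is the one optimised at B3LYP-D3(BJ)/def2-SVP, whatever the level of its energy; the zero of both barriers is the separated molecules; no lower barrier is named where the two lie within 1.0 kcal/mol; all barriers here are electronic energies in the gas phase.

The propyl member's barrier stands at 18.2 kcal/mol and the 4-pyridyl member's at 17.0 kcal/mol at B3LYP-D3(BJ)/def2-SVP: the 4-pyridyl member has the lower barrier, by 1.2 kcal/mol.

At ωB97M-V/def2-TZVP the barrier is 25.0 kcal/mol for the propyl member and 23.1 kcal/mol for the 4-pyridyl member: the two lie 1.9 kcal/mol apart, and the 4-pyridyl member has the lower barrier.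

The propyl member's barrier moves by +6.8 kcal/mol from B3LYP-D3(BJ)/def2-SVP to ωB97M-V/def2-TZVP, the 4-pyridyl member's by +6.1 kcal/mol; the gap, the 4-pyridyl member's barrier less the propyl member's, goes from -1.2 kcal/mol to -1.9 kcal/mol: a move of 0.7 kcal/mol.

With 299 pairs of 216 reactions of this class counted, 7.6 kcal/mol is the median size of a barrier's move and 0.5 kcal/mol that of a gap's; eight of ten gaps move by 0.9 kcal/mol or less; counted over the 196 pairs whose gap is called at B3LYP-D3(BJ)/def2-SVP: the same order at ωB97M-V/def2-TZVP in 168, the other order in none, too close to call in 28; the count takes in this pair too.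

Turning to a further pair of the class, the gap at ωB97M-V/def2-TZVP is usually found within 0.9 kcal/mol of the gap at B3LYP-D3(BJ)/def2-SVP; a single barrier is another matter: its median move, 7.6 kcal/mol, is at least twice the gap's, 0.5 kcal/mol; how true either level is lies outside these numbers.

Here the gap moves by 0.7 kcal/mol, which is within the allowance of 0.9 kcal/mol; the pair's order holds: the 4-pyridyl member has the lower barrier at B3LYP-D3(BJ)/def2-SVP and at ωB97M-V/def2-TZVP.

How often such an estimate holds was counted on some computed cases of the class; for further cases it may hold less often.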